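Student: If a paper quotes one barrier for this rearrangement, how far does that number depend on the level it was obtained at?

Tutor: Start with the bonds. In `CC(=O)O/[CH:1]=[CH:8]\[O:5][CH2:4][CH:6]=[CH2:2]` one new bond has to be made, C1-C2, which forms between the acetoxy-bearing alkene carbon and the terminal methylene of the allyl group. One bond has to go: O5-C4 breaks, which frees the allyl group from the ether oxygen. The rest is a reshuffling of bonds along the chain. C8-O5 rises to a double bond and becomes the aldehyde carbonyl of `CC(=O)O[C@@H:1]([CH2:2][CH:6]=[CH2:4])[CH:8]=[O:5]`. C4-C6 rises to a double bond and gives the new vinyl end. C1-C8 drops to a single bond, and C6-C2 drops to a single bond as well. The acetate on C1 is carried along unchanged, and C1 ends as a stereocentre. At the saddle point the reacting atoms C1, C2, C6, C4, O5 and C8 form a ring of six atoms, and its shape in the calculation is a boat.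

Now to the energies, and a word on how they are counted: what follows is electronic energy at B3LYP-D3(BJ)/def2-SVP in the gas phase wherever nothing else is named, with each barrier counted from the reactant at its lowest located minimum. The saddle point and the minima on both sides were optimised at that level, and each of the other levels is a single point on those structures. What does each change of level do to the barrier, and by how much?

Take the shifts in the order of the names, beginning with the same functional stripped of its dispersion term. Here, going from B3LYP-D3(BJ)/def2-SVP to B3LYP/def2-SVP//B3LYP-D3(BJ)/def2-SVP, in electronic energy in the gas phase, raises the barrier, counted from the reactant at its lowest located minimum, by 3.5 kcal/mol. With the other small basis set, going from B3LYP-D3(BJ)/def2-SVP to B3LYP/6-31G(d)//B3LYP-D3(BJ)/def2-SVP, in electronic energy in the gas phase, raises the barrier, counted from the reactant at its lowest located minimum, by 1.3 kcal/mol (this shift includes the effect of dropping the dispersion correction).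

Next come the three levels with the triple-zeta basis set. For the one that keeps a dispersion term of the same kind, going from B3LYP-D3(BJ)/def2-SVP to PBE0-D3(BJ)/def2-TZVP//B3LYP-D3(BJ)/def2-SVP, in electronic energy in the gas phase, raises the barrier, counted from the reactant at its lowest located minimum, by 1.2 kcal/mol. Then, going from B3LYP-D3(BJ)/def2-SVP to M06-2X/def2-TZVP//B3LYP-D3(BJ)/def2-SVP, in electronic energy in the gas phase, raises the barrier, counted from the reactant at its lowest located minimum, by 6.5 kcal/mol. Finally, going from B3LYP-D3(BJ)/def2-SVP to ωB97X-D/def2-TZVP//B3LYP-D3(BJ)/def2-SVP, in electronic energy in the gas phase, raises the barrier, counted from the reactant at its lowest located minimum, by 5.1 kcal/mol.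

How high, then, is the barrier itself at each of these levels? For this one saddle point, with the saddle point and the minima on both sides kept as optimised at B3LYP-D3(BJ)/def2-SVP, the barrier in electronic energy above the reactant at its lowest located minimum in the gas phase comes to 28.7 kcal/mol at B3LYP-D3(BJ)/def2-SVP, 30.0 kcal/mol at B3LYP/6-31G(d), 32.2 kcal/mol at B3LYP/def2-SVP, 35.2 kcal/mol at M06-2X/def2-TZVP, 30.0 kcal/mol at PBE0-D3(BJ)/def2-TZVP and 33.8 kcal/mol at ωB97X-D/def2-TZVP.

And what does the step release once the aldehyde is made? At the geometry's own level the calculation gives a -20.1 kcal/mol reaction energy in electronic energy between the separate, relaxed molecules of the two sides at B3LYP-D3(BJ)/def2-SVP in the gas phase. Among the single points, one example is a -19.2 kcal/mol reaction energy in electronic energy between the separate, relaxed molecules of the two sides at M06-2X/def2-TZVP//B3LYP-D3(BJ)/def2-SVP in the gas phase.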